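In `Fc1ccc([C:4]#[N+:7][CH2-:1])cc1.C[Se][CH:9]=[CH2:6]>>C[Se][C@@H:9]1[C:4](c2ccc(F)cc2)=[N:7][CH2:1][CH2:6]1`, a para-fluorophenyl group sits on C4, the carbon bonded to N7, and C1, on the other side of N7, is a plain methylene end. N7 bears a formal positive charge and C1 a formal negative one. On the alkene, a methylselanyl group sits on C9, and C6 is the terminal methylene carbon. The product side shows C4 joined to C9, the carbon that keeps the selenium group, and C1 joined to C6. C4-C9 and C1-C6 are the two bonds that form, C4-N7 drops from a triple to a double bond, and C9-C6 drops to a single bond. The atoms C4, N7, C1, C6 and C9 make up a five-membered ring in the product, and neither formal charge remains there. The step drawn here, read from left to right, is a 1,3-dipolar cycloaddition of a nitrile ylide to an alkene.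

The saddle point and the minima on both sides were optimised at B3LYP-D3(BJ)/def2-SVP in the gas phase; B3LYP-D3(BJ)/6-31G(d) and PBE0-D3(BJ)/def2-TZVP are single points on those geometries. How high is the barrier to joining these two molecules at each level? By how much does each single-point level shift it from the value at the level of the geometry? Unless something else is named, barriers are counted from the separated molecules and given in electronic energy, in the gas phase, at B3LYP-D3(BJ)/def2-SVP. Another basis set with the same functional comes first: with B3LYP-D3(BJ)/def2-SVP as the reference, B3LYP-D3(BJ)/6-31G(d)//B3LYP-D3(BJ)/def2-SVP gives a barrier, counted from the separated molecules, that is 1.4 kcal/mol lower, in electronic energy in the gas phase. Functional and basis set are both different at the next level: with B3LYP-D3(BJ)/def2-SVP as the reference, PBE0-D3(BJ)/def2-TZVP//B3LYP-D3(BJ)/def2-SVP moves the barrier, counted from the separated molecules, by no more than 0.1 kcal/mol, in electronic energy in the gas phase: the two values count as about the same. For the barriers themselves, with the saddle point and the minima on both sides kept as optimised at B3LYP-D3(BJ)/def2-SVP, the barrier in electronic energy above the separated molecules in the gas phase comes to 4.6 kcal/mol at B3LYP-D3(BJ)/def2-SVP, 3.2 kcal/mol at B3LYP-D3(BJ)/6-31G(d) and 4.7 kcal/mol at PBE0-D3(BJ)/def2-TZVP.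

What separates the two sides of the step? The calculation assigns a reaction energy of -73.7 kcal/mol in electronic energy between the separate, relaxed molecules of the two sides at B3LYP-D3(BJ)/def2-SVP in the gas phase. Next in the same order of levels stands a reaction energy of -77.4 kcal/mol in electronic energy between the separate, relaxed molecules of the two sides at B3LYP-D3(BJ)/6-31G(d)//B3LYP-D3(BJ)/def2-SVP in the gas phase. The third entry is a reaction energy of -79.3 kcal/mol in electronic energy between the separate, relaxed molecules of the two sides at PBE0-D3(BJ)/def2-TZVP//B3LYP-D3(BJ)/def2-SVP in the gas phase.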